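`COC(=O)C[SiH2:6][N:1](C)[C:8](C)=[O:4]`

On Si6 of `COC(=O)C[SiH2:6][N:1](C)[C:8](C)=[O:4]` stand two hydrogens and a (methoxycarbonyl)methyl group, and Si6 is bound to N1. N1 carries a methyl group and the acyl carbon C8, and C8 carries a methyl group and O4. The partner `CC(=O)N(C)[SiH2]C1CCCC1` differs only in the cyclopentyl group on silicon. The drawn step is `COC(=O)C[SiH2:6][N:1](C)[C:8](C)=[O:4]>>COC(=O)C[SiH2:6][O:4]/[C:8](C)=[N:1]/C`. Si6-N1 breaks and Si6-O4 forms, while N1-C8 rises to a double bond and C8-O4 drops to a single bond. The group that varies sits on Si6, the atom at which one bond breaks and another forms.

What should that change do to the barrier? The forecaster pictured silicon bound to N1 and O4 at once at the transition state. It reasoned that an electron-poor silicon would take up the extra donor more willingly. The forecaster argued that the ester would pull electron density from silicon through the methylene. It thought that the cyclopentyl group would donate mildly and add a small cost near silicon. The forecaster concluded that both effects would give the ester-bearing member the lower barrier. Transmission through one methylene should keep the gap moderate.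

Unless the sentence names something else, read every energy as electronic energy at ωB97M-V/def2-TZVP on geometries from B3LYP-D3(BJ)/def2-SVP in the gas phase and every barrier as measured from the minimum at the reactant end of the path. As for the order of the two members, the blind forecast that the (methoxycarbonyl)methyl member would have the lower barrier holds: the barrier in electronic energy above the minimum at the reactant end of the path at ωB97M-V/def2-TZVP//B3LYP-D3(BJ)/def2-SVP in the gas phase for the cyclopentyl member, 13.2 kcal/mol, is higher than that for the (methoxycarbonyl)methyl member, 10.9 kcal/mol. The blind forecast of 1.7 kcal/mol for the gap by which the (methoxycarbonyl)methyl member would lie below the other, both barriers taken in electronic energy above the minimum at the reactant end of the path at ωB97M-V/def2-TZVP//B3LYP-D3(BJ)/def2-SVP in the gas phase, came out 0.6 kcal/mol too small, which counts as a hit.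

How far apart do the two members stand? In the calculation, the barrier in electronic energy above the minimum at the reactant end of the path at ωB97M-V/def2-TZVP//B3LYP-D3(BJ)/def2-SVP in the gas phase of the (methoxycarbonyl)methyl member lies 2.3 kcal/mol below that of the cyclopentyl member.

What do the two transition states look like, beginning with the bonds at Si6? By bond order is meant the Wiberg bond order in the IAO basis, by charge the IAO charge, at B3LYP-D3(BJ)/def2-SVP. The two members are about the same in the share of its change in bond order that Si6-O4 has made, the share of its change in bond order that Si6-N1 has made, the charge on N1 and the charge on O4, all at the transition state.

And the position on the path? The transition state is central in both members.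

What of Si6 itself, the atom that carries the varied group? The charge on Si6 at the transition state of the (methoxycarbonyl)methyl member, 0.94 e, is more positive than that at the transition state of the cyclopentyl member, 0.91 e.

Where does the step end, with silicon on O4 and a carbon-nitrogen double bond at C8? The reaction energy in electronic energy between the minima at the two ends of the path at ωB97M-V/def2-TZVP//B3LYP-D3(BJ)/def2-SVP in the gas phase for the (methoxycarbonyl)methyl member, 2.3 kcal/mol, is lower than that for the cyclopentyl member, 4.8 kcal/mol.

How do the two barriers read at the level of the geometries? The (methoxycarbonyl)methyl member has a barrier of 13.0 kcal/mol in electronic energy above the minimum at the reactant end of the path at B3LYP-D3(BJ)/def2-SVP in the gas phase for the (methoxycarbonyl)methyl member. The cyclopentyl member has a barrier of 15.4 kcal/mol in electronic energy above the minimum at the reactant end of the path at B3LYP-D3(BJ)/def2-SVP in the gas phase for the cyclopentyl member.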